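How much does the group on the other double bond of the quinone change the barrier when this chlorinated diene adds to it?

Let us start with the drawing, using the fluoro member: `Cl[C:4]([CH:9]=[CH2:8])=[CH2:2].O=C1C=C(F)C(=O)[CH:3]=[CH:5]1>>O=C1C=C(F)C(=O)[C@@H:3]2[CH2:8][CH:9]=[C:4](Cl)[CH2:2][C@H:5]12`. The diene is `[CH2:8]=[CH:9][C:4](=[CH2:2])Cl`. Its chlorine sits on C4, an inner carbon, and C9 is the other inner carbon. The two ends of the diene, C2 and C8, are methylene ends. The quinone is `O=C1[CH:5]=[CH:3]C(=O)C(F)=C1`. The carbons that react, C3 and C5, each carry one hydrogen, and each is joined to a carbonyl carbon. The fluorine sits on the other carbon-carbon double bond of the ring, on the carbon joined to the carbonyl carbon next to C3.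

Two bonds form, C8-C3 and C2-C5, and the reacting atoms make a ring of six atoms at the transition state. In the same step, C3-C5 drops to a single bond, C4-C2 drops to a single bond, C8-C9 drops to a single bond, and C9-C4 rises to a double bond.

The diene is the same in all four members, and one group on the quinone varies. The bromo member has `O=C1[CH:5]=[CH:3]C(=O)C(Br)=C1`, the chloro member has `O=C1[CH:5]=[CH:3]C(=O)C(Cl)=C1`, and the methylthio member has `CSC1=CC(=O)[CH:5]=[CH:3]C1=O`. In three members a halogen is joined straight to the ring. In the methylthio member a sulfur atom joins the ring and carries a methyl group. In every member the group stands on neither C3 nor C5: the ring carbon that carries it lies two bonds from C3 and three bonds from C5.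

Could this group move the barrier at all? The forecaster reasoned that the group would act on the barrier by tuning how electron-poor the quinone was. It reasoned that a more electron-poor quinone would give a lower barrier. The forecaster thought that bromine and chlorine would withdraw electrons and donate only weakly, with bromine the weaker donor of the two. The forecaster expected that the bromo member would have the lowest barrier, with the chloro member just behind. The forecaster argued that fluorine would donate its lone pair into the ring more effectively than the heavier halogens, and that this would push the barrier a little above that of the chloro member. The forecaster judged that the methylthio group would be a strong lone-pair donor and would deactivate the quinone most. That member was expected to have the highest barrier.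

Now for the energies, and first the convention: the level is ωB97M-V/def2-TZVP//B3LYP-D3(BJ)/def2-SVP in the gas phase, the energies are given in electronic energy and a barrier is counted from the separated molecules, unless something else is named. Each member's transition state is the exo one; the endo paths are not compared here. The blind forecast that the barriers would rise in the order the bromo member, the chloro member, the fluoro member and the methylthio member stays open: the calculation does not settle it: in rising order of the barrier in electronic energy above the separated molecules at ωB97M-V/def2-TZVP//B3LYP-D3(BJ)/def2-SVP in the gas phase: the bromo member, 15.9 kcal/mol, and the chloro member, 16.0 kcal/mol, and the methylthio member, 16.0 kcal/mol, and the fluoro member, 16.1 kcal/mol, about the same. Across the four members the calculation finds a range of 0.2 kcal/mol between the lowest and the highest value of the barrier in electronic energy above the separated molecules at ωB97M-V/def2-TZVP//B3LYP-D3(BJ)/def2-SVP in the gas phase in the series.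

Which other quantity moves from member to member? Take the overall reaction energy, which compares the product with the two reactants. In rising order of the reaction energy in electronic energy between the separate, relaxed molecules of the two sides at ωB97M-V/def2-TZVP//B3LYP-D3(BJ)/def2-SVP in the gas phase: the fluoro member, -46.0 kcal/mol, and the bromo member, -45.9 kcal/mol, and the chloro member, -45.9 kcal/mol, and the methylthio member, -45.9 kcal/mol, about the same.

Now look at the transition state itself. The charges are IAO charges and the bond orders are of Wiberg's kind, in the IAO basis, at B3LYP-D3(BJ)/def2-SVP. The transition state is early in all four members.

How far have the two new bonds come? In the fluoro member, C8-C3 has covered 31% of the way to its product bond order at the transition state of the fluoro member, and C2-C5 has covered 38% of the way to its product bond order. With bromine on the ring, C8-C3 has covered 32% of the way to its product bond order at the transition state of the bromo member, and C2-C5 has covered 37% of the way to its product bond order. With chlorine on the ring, C8-C3 has covered 32% of the way to its product bond order at the transition state of the chloro member, and C2-C5 has covered 37% of the way to its product bond order. Turning to the methylthio member, C8-C3 has covered 31% of the way to its product bond order at the transition state of the methylthio member, and C2-C5 has covered 38% of the way to its product bond order.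

One quantity remains: the charge on the four carbons that make the new bonds. On the diene ends, the bromo member has -0.22 e on C8 at the transition state of the bromo member and -0.25 e on C2. On the quinone carbons, it has -0.19 e on C3 and -0.17 e on C5. Turning to the methylthio member, the diene ends carry -0.23 e on C8 at the transition state of the methylthio member and -0.25 e on C2. Its quinone carbons carry -0.19 e on C3 and -0.16 e on C5.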